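Which bonds do we have to make and break in `CC(C)C[C:5]#[N+:6][N-:4][C:3](C)=[CH2:8]>>CC(C)C[C:5]1=[N:6][N:4]=[C:3](C)[CH2:8]1`? On the board, C5-C8 forms, and that is the one new bond we draw; nothing is severed outright. Around it the drawing shifts: C3-C8 drops to a single bond, N4-C3 rises to a double bond, and C5-N6 goes from a triple bond to a double bond.

Now let us see who sits where. C5 carries an isobutyl group and the triple bond to N6, which bears the formal positive charge. N4, the next atom along, bears the formal negative charge. C3 carries a methyl group, and C8 is a methylene end. The chain runs C5, N6, N4, C3, C8, so its two ends have to meet. The product is a five-membered ring holding both nitrogens.

The step drawn here, read from left to right, is a 1,5-electrocyclisation of an N-vinyl nitrile imine.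

Let us put the open questions on the board. How close are the two carbon ends at the saddle point? How far has the new bond come there, and where do the bonds along the chain stand? Does either carbon end change its charge on the way? And how high is the climb?

The optimised saddle point has C5-C8 at 2.40 Å at the transition state, and the finished ring has C5-C8 at 1.51 Å at the product end of the path.

By bond order is meant the Wiberg bond order in the IAO basis, by charge the IAO charge, at B3LYP-D3(BJ)/def2-SVP.

At the saddle point we find a bond order of 0.32 for C5-C8 at the transition state, and C5-C8 has covered 26% of the way to its product bond order. Along the chain, the same structure has a bond order of 2.06 for C5-N6 and a bond order of 1.53 for C3-C8. The two bonds at N4 stand at a bond order of 1.32 for N4-C3 and a bond order of 1.32 for N4-N6.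

Where between reactant and product does this structure lie? In the calculation, the saddle point is early, and the path has a single stage.

What about charge on the two carbon ends? We have -0.01 e on C5 at the reactant end of the path and 0.07 e on C5 at the transition state. The methylene end shows -0.39 e on C8 at the reactant end of the path and -0.39 e on C8 at the transition state.

Now for the energies. Unless something else is named, barriers are counted from the reactant at its lowest located minimum and given in free energy (low modes after Grimme, 1 M), in the gas phase, at ωB97M-V/def2-TZVP//B3LYP-D3(BJ)/def2-SVP.

The climb to the saddle point comes out as a barrier of 14.3 kcal/mol in free energy (low modes after Grimme, 1 M) above the reactant at its lowest located minimum at ωB97M-V/def2-TZVP//B3LYP-D3(BJ)/def2-SVP in the gas phase.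

And where does the step end? The closed ring comes with a -47.6 kcal/mol reaction energy in free energy (low modes after Grimme, 1 M) between the reactant and the product, each at its lowest located minimum at ωB97M-V/def2-TZVP//B3LYP-D3(BJ)/def2-SVP in the gas phase.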